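What happens to the barrier of this step between two kinds of calculation, and what do I allow for on a next step of its class?

Start with the groups at the reacting atoms, as they stand in the drawing: `C=C[C:9]#[N+:2][O-:5].C/[CH:4]=[N:8]/c1ccc(F)cc1>>C=C[C:9]1=[N:2][O:5][C@H:4](C)[N:8]1c1ccc(F)cc1`. As drawn, from left to right, this step is a 1,3-dipolar cycloaddition of a nitrile oxide to an imine.

The left-hand molecule is a chain of three reacting atoms, C9, N2 and O5. A vinyl group sits on C9, and C9 is joined to N2 by a triple bond. N2 bears the formal positive charge. O5 ends the chain, singly bonded to N2, and bears the formal negative charge. The carbon-carbon double bond of the vinyl group stands right next to C9, and it is drawn unchanged on both sides of the arrow.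

The partner carries a double bond between C4 and N8. C4 bears a methyl group and one hydrogen. N8 sits directly on a phenyl ring, and that ring has a fluorine para to N8.

Each end of the chain meets one end of that double bond, C9 pairing with N8 and O5 pairing with C4. Two bonds form, C9-N8 and O5-C4, and none breaks. N8-C4 drops to a single bond, and C9-N2 is drawn as a double bond on the right of the arrow.

What is new in the product is a ring of five atoms that carries the vinyl group on C9, the para-fluorophenyl ring on N8, and the methyl group and hydrogen on C4. C4 now also bears O5 and is drawn as a stereocentre, and both formal charges are gone.

Geometries from B3LYP-D3(BJ)/def2-SVP; on them electronic energies in the gas phase, barriers from the separated molecules. Between B3LYP/def2-SVP and B3LYP-D3(BJ)/def2-SVP this step's barrier moves by -9.4 kcal/mol: from 13.2 kcal/mol to 3.8 kcal/mol. The 50 steps of its class computed alike show -7.6 kcal/mol in the median for that change, eight of ten between -9.2 kcal/mol and -5.6 kcal/mol: this step lies under the lower end of that span. A next step of this class computed alike: its barrier at B3LYP/def2-SVP plus the class's median, give or take 2.0 kcal/mol, is what to expect at B3LYP-D3(BJ)/def2-SVP: it held in eight of ten or more of these steps. For this step the sum is 5.6 kcal/mol and the barrier at B3LYP-D3(BJ)/def2-SVP 3.8 kcal/mol: 1.8 kcal/mol apart, within the allowance; that allowance is the span's longer side: a step can lie beyond the nearer end of the span and within the allowance; without the median added the miss is 9.4 kcal/mol; this step is itself among the 50 steps counted.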